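Begin with what is drawn: `C(OCC)(=O)/[CH:8]=[CH:2]/c1cc(n(C)nc1)=O.[cH:1]1[cH:9][cH:5][cH:4]o1>>[CH:9]1=[CH:5][C@H:4]2O[C@@H:1]1[C@@H:2]([C@H:8]2C(=O)OCC)c1cnn(C)c(=O)c1`. The substrate, `CCOC(/[CH:8]=[CH:2]/c1cc(n(C)nc1)=O)=O`, has an ester group on C8 and a nitrogen-containing ring on C2. The furan, `[cH:1]1[cH:9][cH:5][cH:4]o1`, has its oxygen between C1 and C4. Two bonds form, C2-C1 and C8-C4. In the product, C8-C2 is a single bond, C9-C5 is a double bond, and the oxygen bridges C1 and C4.

In kind, the step is a Diels-Alder reaction.

Two things cannot be read from the drawing: how high the barrier is, and how long C2-C1 and C8-C4 are at the saddle point. What can be argued from the structures? The forecaster saw the drawings, the changing bonds, the method and the questions, but no number. The forecaster reasoned that two acceptor groups on the alkene should help the barrier. It expected contact between the partners to help as well, with the flat ring lying over the furan. Against that, the forecaster argued that a substituent on each alkene carbon would cost something, and that the ring would have to give up part of its conjugation with the alkene.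

For the lengths, the forecaster judged that the ester group would polarise C2, and that attack at C1 would put negative charge on C8 next to the carbonyl. It reasoned that the ring on C2 could stabilise charge there and so work the other way. The forecaster thought that the ring would first have to rotate into conjugation, and that its acceptor ability would be spread over several atoms. It concluded that the directly acting ester group would outweigh the ring. C2-C1 should then be the shorter forming bond and C8-C4 the longer.

What do the numbers say, and on what terms? An energy needs its terms fixed: barriers count from the isolated molecules, in gas-phase electronic energy. The source of the geometries and energies is OrbMol v2, a neural network potential. The potential imitates ωB97M-V/def2-TZVPD. A small network taught on similar steps at the potential's target DFT level corrected both geometries and energies.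

How high is the climb? The computation yields a barrier of 18.6 kcal/mol. The blind guess of 17.0 kcal/mol for the barrier was 1.6 kcal/mol too low. The barrier belongs to one initial conformer.

And what separates the two sides of the equation? This step has an energy of reaction of -12.1 kcal/mol between the separate, relaxed molecules of both sides.

The bonds need one more convention: Wiberg bond orders and charges were computed with GFN2-xTB. How far have they changed at the transition state? Between the partners, the optimised structure has a C2-C1 bond order of 0.39 at the saddle and a C8-C4 bond order of 0.36. The alkene of the substrate has a C8-C2 bond order of 1.38. The furan ring shows a C1-C9 bond order of 1.30, a C9-C5 bond order of 1.57 and a C5-C4 bond order of 1.29.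

A length means little without a yardstick, so what do the finished bonds measure? The computed values are a C2-C1 distance of 1.56 Å at the path's end and a C8-C4 distance of 1.56 Å in the path's last minimum.

What, then, are the two lengths at the saddle point? One bond comes to a C2-C1 distance of 2.08 Å in the transition state. The guess of 2.10 Å for C2-C1 lay 0.02 Å too long. Its partner comes to a C8-C4 distance of 2.12 Å at the transition state. The guess of 2.32 Å for C8-C4 ended up 0.20 Å too long. The carbonyl group on the alkene lies under the diene (endo), and the other approach is not told here.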